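Let us put the four reactants on the board and read what sits on the reacting atoms. In `[CH2:2]=[CH:9][CH2:6][N:7](C)[C:8](=[CH2:4])[Si](C)(C)C` the nitrogen N7 carries a methyl group and an allyl chain, with C6 as the methylene on nitrogen, C9 as the middle carbon and C2 as the terminal methylene. N7 is also bonded to C8, and C8 carries the methylene C4 through a double bond. The same skeleton stands in `C=CCN(C)C(=C)c1cccnc1`, `C=CCN(C)C(=C)C(=O)C(F)(F)F` and `C=CCN(C)C(=C)C(OC)OC`.

Every member runs one step, which we write out for the trimethylsilyl member: `C[Si](C)(C)[C:8]([N:7](C)[CH2:6][CH:9]=[CH2:2])=[CH2:4]>>C[Si](C)(C)/[C:8](=[N:7]/C)[CH2:4][CH2:2][CH:9]=[CH2:6]`. C4-C2 forms and N7-C6 breaks. C8-N7 rises to a double bond and C6-C9 rises to a double bond, while C4-C8 drops to a single bond and C9-C2 drops to a single bond. The reacting atoms form a ring of six atoms at the transition state, and C8 belongs to that ring.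

What varies is the group on C8, itself a reacting atom. The trimethylsilyl group reaches C8 through silicon, the other three through carbon. The 3-pyridyl group brings a ring with its own nitrogen, the trifluoroacetyl group brings a carbonyl carbon bearing a trifluoromethyl group, and the dimethoxymethyl group brings a saturated carbon with two methoxy groups. The 3-pyridyl and trifluoroacetyl members have a multiple bond right beside C8; the other two have none.

From the structures the forecaster reasoned that a group on C8 able to take up density from the nitrogen lone pair should lower the barrier. It judged the trifluoroacetyl group the strongest acceptor and expected that this member would have the lowest barrier. It expected that the 3-pyridyl ring would conjugate with C8 and give a smaller help. The forecaster reasoned that the dimethoxymethyl group could withdraw through its two oxygens alone and would help less than a conjugating ring. The forecaster thought that the trimethylsilyl group would be a donor and expected that this member would have the highest barrier.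

Let us fix the convention for the energies: barriers are counted from the reactant at its lowest located minimum; unless something else is named they are given in electronic energy, in the gas phase, at ωB97M-V/def2-TZVP//B3LYP-D3(BJ)/def2-SVP. Now the four barriers. The blind forecast that the barriers would rise in the order the trifluoroacetyl member, the 3-pyridyl member, the dimethoxymethyl member and the trimethylsilyl member holds: in rising order of the barrier in electronic energy above the reactant at its lowest located minimum at ωB97M-V/def2-TZVP//B3LYP-D3(BJ)/def2-SVP in the gas phase: the trifluoroacetyl member, 34.0 kcal/mol; the 3-pyridyl member, 37.2 kcal/mol; the dimethoxymethyl member, 39.5 kcal/mol; the trimethylsilyl member, 41.2 kcal/mol. The spread across the series is a range of 7.2 kcal/mol between the lowest and the highest value of the barrier in electronic energy above the reactant at its lowest located minimum at ωB97M-V/def2-TZVP//B3LYP-D3(BJ)/def2-SVP in the gas phase in the series.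

We compare reactant and product of each member next: in rising order of the reaction energy in electronic energy between the separate, relaxed molecules of the two sides at ωB97M-V/def2-TZVP//B3LYP-D3(BJ)/def2-SVP in the gas phase: the trifluoroacetyl member, -9.1 kcal/mol; the dimethoxymethyl member, -7.4 kcal/mol, and the 3-pyridyl member, -6.8 kcal/mol, about the same; the trimethylsilyl member, -4.7 kcal/mol. Does the reaction energy go along with the barrier here? Among the four members, in every pair that differs in both, the lower barrier in electronic energy above the reactant at its lowest located minimum at ωB97M-V/def2-TZVP//B3LYP-D3(BJ)/def2-SVP in the gas phase goes with the lower reaction energy between the separate, relaxed molecules of the two sides; in one further pair the barrier differs though the reaction energy does not.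

We go on to the transition states and the new bond: in rising order of the length of C4-C2 at the transition state: the trifluoroacetyl member, 1.79 Å; the 3-pyridyl member, 2.13 Å; the dimethoxymethyl member, 2.21 Å, and the trimethylsilyl member, 2.21 Å, about the same. Does that distance go along with the barrier? Among the four members, in every pair that differs in both, the lower barrier in electronic energy above the reactant at its lowest located minimum at ωB97M-V/def2-TZVP//B3LYP-D3(BJ)/def2-SVP in the gas phase goes with the shorter C4-C2 distance at the transition state; in one further pair the barrier differs though that distance does not.

The bond that breaks comes next: in rising order of the length of N7-C6 at the transition state: the trifluoroacetyl member, 1.65 Å; the 3-pyridyl member, 1.95 Å; the dimethoxymethyl member, 2.00 Å, and the trimethylsilyl member, 2.02 Å, about the same. And does this distance go along with the barrier? Among the four members, in every pair that differs in both, the lower barrier in electronic energy above the reactant at its lowest located minimum at ωB97M-V/def2-TZVP//B3LYP-D3(BJ)/def2-SVP in the gas phase goes with the shorter N7-C6 distance at the transition state; in one further pair the barrier differs though that distance does not.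

We turn from distances to electrons: charges are IAO charges and bond orders are Wiberg bond orders in the IAO basis, at B3LYP-D3(BJ)/def2-SVP. C4-C2 has covered 40% of the way to its product bond order at the transition state of the trimethylsilyl member, and C4-C2 has covered 40% of the way to its product bond order at the transition state of the dimethoxymethyl member. Beside these we write the other two: C4-C2 has covered 45% of the way to its product bond order at the transition state of the 3-pyridyl member, and C4-C2 has covered 69% of the way to its product bond order at the transition state of the trifluoroacetyl member. The bond that breaks has its own sequence: in rising order of the share of its change in bond order that N7-C6 has made at the transition state: the trifluoroacetyl member, 24%; the 3-pyridyl member, 49%, and the dimethoxymethyl member, 53%, and the trimethylsilyl member, 53%, about the same. Now we compare the two bonds within single members. At the transition state of the trifluoroacetyl member, N7-C6 is less advanced than C4-C2, and at the transition state of the 3-pyridyl member, N7-C6 and C4-C2 are about equally far along. On the position along the path, the transition state is central in all four members.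

Two atoms of the ring remain on the board. At the methylene carbon, in rising order of the charge on C4 at the transition state: the 3-pyridyl member, -0.29 e, and the dimethoxymethyl member, -0.29 e, and the trimethylsilyl member, -0.28 e, about the same; the trifluoroacetyl member, -0.23 e. At the nitrogen, in rising order of the charge on N7 at the transition state: the trimethylsilyl member, -0.27 e, and the 3-pyridyl member, -0.26 e, and the dimethoxymethyl member, -0.26 e, about the same; the trifluoroacetyl member, -0.19 e.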